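`Fc1c(F)c(F)c([N:4]=[N+:2]=[N-:6])c(F)c1F.CC(=O)O[CH:9]=[CH2:5]`

How does the group on N4 of an organic azide alter the barrier of its addition to the alkene `[CH2:5]=[CH:9]OC(C)=O`, and what else changes from member to member?

In every member the alkene carries the acetoxy group on C9, while C5 is its bare methylene end. On the azide, N6 is the terminal nitrogen with no group on it, N2 stands in the middle, and N4 bears the group that varies. The pentafluorophenyl member shows the whole step: `Fc1c(F)c(F)c([N:4]=[N+:2]=[N-:6])c(F)c1F.CC(=O)O[CH:9]=[CH2:5]>>CC(=O)O[C@@H:9]1[N:6]=[N:2][N:4](c2c(F)c(F)c(F)c(F)c2F)[CH2:5]1`. N4-C5 and N6-C9 form in the same step. C5-C9 drops to a single bond, as does N4-N2. The reacting atoms N4, N2, N6, C9 and C5 make a ring of five atoms at the transition state.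

The four azides are `[N-:6]=[N+:2]=[N:4]c1c(F)c(F)c(F)c(F)c1F` (pentafluorophenyl), `C[N:4]=[N+:2]=[N-:6]` (methyl), `[N-:6]=[N+:2]=[N:4]c1ccccc1Cl` (2-chlorophenyl) and `[N-:6]=[N+:2]=[N:4]c1cccc(Cl)c1` (3-chlorophenyl). Three of them put a ring of six carbons directly on N4, and the methyl member puts a single saturated carbon there. In the pentafluorophenyl member, fluorine occupies all five remaining ring carbons. In the 2-chlorophenyl member, the chlorine stands on the ring carbon next to the one bound to N4. In the 3-chlorophenyl member, one ring carbon lies between those two positions.

From these structures the forecaster reasoned that the oxygen on C9 would make the alkene the electron-rich partner. It reasoned that the barrier would then depend mainly on how low the empty orbital of the azide lay. The forecaster judged pentafluorophenyl the strongest acceptor and expected the lowest barrier there. The 3-chlorophenyl group should come next through its inductive pull. The forecaster thought that the chlorine beside N4 would hinder the approach of C5 and twist the ring, which should put the 2-chlorophenyl group slightly above the 3-chlorophenyl group. The methyl group should have the highest barrier of all because it would offer no conjugation to lower the empty orbital of the azide.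

Unless the sentence names something else, read every energy as electronic energy at ωB97M-V/def2-TZVP on geometries from B3LYP-D3(BJ)/def2-SVP in the gas phase and every barrier as measured from the separated molecules. The blind forecast that the barriers would rise in the order the pentafluorophenyl member, the 3-chlorophenyl member, the 2-chlorophenyl member and the methyl member holds as far as the calculation tells them apart: in rising order of the barrier in electronic energy above the separated molecules at ωB97M-V/def2-TZVP//B3LYP-D3(BJ)/def2-SVP in the gas phase: the pentafluorophenyl member, 18.7 kcal/mol; the 2-chlorophenyl member, 20.6 kcal/mol, and the methyl member, 20.7 kcal/mol, and the 3-chlorophenyl member, 21.6 kcal/mol, about the same. Across the four members the calculation has a range of 2.9 kcal/mol between the lowest and the highest value of the barrier in electronic energy above the separated molecules at ωB97M-V/def2-TZVP//B3LYP-D3(BJ)/def2-SVP in the gas phase in the series. On the geometry level alone there stands a range of 2.8 kcal/mol between the lowest and the highest value of the barrier in electronic energy above the separated molecules at B3LYP-D3(BJ)/def2-SVP in the gas phase in the series.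

What does closing the ring deliver in each member? Ring closure comes with a reaction energy of -30.3 kcal/mol in electronic energy between the separate, relaxed molecules of the two sides at ωB97M-V/def2-TZVP//B3LYP-D3(BJ)/def2-SVP in the gas phase for the pentafluorophenyl member. Beside it stands a reaction energy of -31.4 kcal/mol in electronic energy between the separate, relaxed molecules of the two sides at ωB97M-V/def2-TZVP//B3LYP-D3(BJ)/def2-SVP in the gas phase for the methyl member. Then comes a reaction energy of -31.9 kcal/mol in electronic energy between the separate, relaxed molecules of the two sides at ωB97M-V/def2-TZVP//B3LYP-D3(BJ)/def2-SVP in the gas phase for the 2-chlorophenyl member. The remaining member has a reaction energy of -31.0 kcal/mol in electronic energy between the separate, relaxed molecules of the two sides at ωB97M-V/def2-TZVP//B3LYP-D3(BJ)/def2-SVP in the gas phase for the 3-chlorophenyl member.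

The saddle points come next, and by bond order is meant the Wiberg bond order in the IAO basis, by charge the IAO charge, at B3LYP-D3(BJ)/def2-SVP. How long is N4-C5 there? The optimised structures show N4-C5 measuring 2.11 Å at the transition state of the pentafluorophenyl member and N4-C5 measuring 2.11 Å at the transition state of the methyl member. The two chlorinated azides have N4-C5 measuring 2.10 Å at the transition state of the 2-chlorophenyl member and N4-C5 measuring 2.12 Å at the transition state of the 3-chlorophenyl member.

How far have the two new bonds come? N4-C5 has made 36% of its change in bond order at the transition state of the pentafluorophenyl member, and N6-C9 has made 36% of its change in bond order. For the azide with the saturated carbon on N4, N4-C5 has made 37% of its change in bond order at the transition state of the methyl member, and N6-C9 has made 34% of its change in bond order. At the transition state of the methyl member, N4-C5 and N6-C9 are about equally far along. Among the chlorinated azides, N4-C5 has made 37% of its change in bond order at the transition state of the 2-chlorophenyl member, and N6-C9 has made 38% of its change in bond order. The other one gives this account: N4-C5 has made 35% of its change in bond order at the transition state of the 3-chlorophenyl member, and N6-C9 has made 36% of its change in bond order. On the position of the saddle point along the path, the transition state is early in all four members.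

What charges do the two atoms of the second new bond carry? The pair stands at N6 with a charge of -0.15 e at the transition state of the pentafluorophenyl member and C9 with a charge of 0.04 e. The next pair shows N6 with a charge of -0.19 e at the transition state of the methyl member and C9 with a charge of 0.02 e. With chlorine beside the ring carbon on N4 there are N6 with a charge of -0.17 e at the transition state of the 2-chlorophenyl member and C9 with a charge of 0.04 e. With the chlorine one ring carbon away there are N6 with a charge of -0.16 e at the transition state of the 3-chlorophenyl member and C9 with a charge of 0.04 e.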